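`COc1ccc([C:4]2=[CH:5][CH2:7]C[CH2:1]2)cc1`

A para-methoxyphenyl group sits on C4, the substituted alkene carbon of the five-membered ring, in the step `COc1ccc([C:4]2=[CH:5][CH2:7]C[CH2:1]2)cc1>>COc1ccc([C:4]2=[CH:1]C[CH:7]=[CH:5]2)cc1.[H][H]`. As drawn, from left to right, this step is a loss of dihydrogen from a five-membered ring (a 1,4-elimination across the ring). The reactant `COc1ccc([C:4]2=[CH:5][CH2:7]C[CH2:1]2)cc1` is a cyclopentene whose ring double bond runs from C4 to C5, and C5 bears one hydrogen. C4 is bonded to the methylene carbon C1, and C5 is bonded to the methylene carbon C7. A third methylene carbon, unlabelled, links C1 and C7 and completes the ring. One hydrogen at each of these two reacting carbons is involved: the C1-H1 bond breaks and the H7-C7 bond breaks. H1 and H7 are joined by the new H7-H1 bond and leave as dihydrogen, `[H][H]`. In the product `COc1ccc([C:4]2=[CH:1]C[CH:7]=[CH:5]2)cc1`, a cyclopentadiene, C4-C1 rises to a double bond, C7-C5 rises to a double bond, and C5-C4 drops to a single bond. C1 and C7 now each bear one hydrogen. Counted from the reactant at its lowest located minimum: electronic energies, gas phase, geometries from B3LYP-D3(BJ)/def2-SVP throughout. -1.1 kcal/mol: by so much this step's barrier moves from M06-2X/def2-TZVP, 65.8 kcal/mol, to ωB97M-V/def2-TZVP, 64.7 kcal/mol. The median move among 266 steps of its class computed alike is -1.1 kcal/mol; eight of ten are found in the span from -1.7 kcal/mol to -0.9 kcal/mol: this step lies inside that span. The barrier at ωB97M-V/def2-TZVP of a next step computed alike is estimated by its barrier at M06-2X/def2-TZVP with the class's median added, give or take 0.6 kcal/mol: it held in eight of ten or more of these steps. With no median added, this step's two barriers, 65.8 kcal/mol and 64.7 kcal/mol, are 1.1 kcal/mol apart; counting the median in, the sum is 64.7 kcal/mol, the distance 0.0 kcal/mol: within the allowance. This step belongs to the 266 steps counted.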